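A methyl group and a silyl group sit on the nitrogen of this amide, and a benzene ring with a methoxy group sits on the carbonyl carbon: `COc1ccc([C:8](=[O:7])[N:9](C)[SiH3:6])cc1>>COc1ccc(/[C:8]([O:7][SiH3:6])=[N:9]\C)cc1`. As drawn, from left to right, this step is a 1,3-shift of a silyl group from nitrogen to oxygen.

Four labelled atoms take part: Si6, O7, C8 and N9. In the reactant, Si6 bears three hydrogens and has one further bond, to N9. N9 has three single bonds, to Si6, to C8 and to its methyl carbon. C8 has a double bond to O7 and a single bond to N9, and its third neighbour is a carbon of the benzene ring. O7 is bonded to C8 alone. The methoxy group stands on the ring at the position opposite the ring carbon bonded to C8, and neither its atoms nor the ring atoms carry a label.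

Si6 and O7 share no bond in the reactant. The chain that links them runs through N9 and C8, all within one molecule, and no second molecule appears on either side of the drawing. The two sides hold the same atoms.

Four bonds change. Si6-N9 breaks. Si6-O7 forms. N9-C8 rises to a double bond. C8-O7 drops to a single bond. The three silicon-hydrogen bonds, the methyl group on N9, the methoxy group and the benzene ring stay as drawn.

What is new in the product is the Si6-O7 bond and the double bond between C8 and N9: O7 now bears Si6 and C8, N9 bears C8 and the methyl group, and C8 bears O7, N9 and the ring.

In this class one molecule passes through the saddle point; level, geometries and harmonic frequencies: B3LYP-D3(BJ)/def2-SVP, gas phase; both barriers count from the reactant at its lowest located minimum. Added here is the change in zero-point energy, the energy that a molecule's vibrations keep even at absolute zero. In electronic energy 10.7 kcal/mol, with zero-point energy 10.3 kcal/mol: this reaction's correction comes to -0.4 kcal/mol. Over 104 counted reactions of the class: a median of -0.5 kcal/mol, -0.8 kcal/mol to -0.3 kcal/mol for four in five. For a further reaction of the class: its electronic barrier less 0.5 kcal/mol, margin 0.3 kcal/mol: enough in at least four of five counted reactions. Here: 10.2 kcal/mol with the median correction, 10.3 kcal/mol by the calculation: 0.1 kcal/mol apart, inside the margin.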